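`C[C@H]1CN1[CH2:6][C:2]#[N:3]`

A ring of three atoms, C6, C2 and N3, holds every bond that changes at the saddle point of this step. In the reactant `C[C@H]1CN1[CH2:6][C:2]#[N:3]` the methylene carbon C6 hangs on the nitrogen of a methyl-substituted aziridine and carries the cyano group through C2. In the product `C[C@H]1CN1[CH2:6][N+:3]#[C-:2]` the same two-atom unit is bound the other way round: N3, now with a formal positive charge, is attached to C6, and C2 is the terminal atom with a formal negative charge. Two bonds tell the whole change. C6-N3 forms and C6-C2 breaks, while the aziridine ring and its methyl group are drawn alike on both sides.

The saddle point and the minima on either side of it were optimised at B3LYP-D3(BJ)/def2-SVP in the gas phase; each other level enters as a single point on those geometries. What remains open is a matter of numbers. How high is the climb to the three-membered arrangement, and how does the value move when the level is changed? As to conventions, energies are given in electronic energy at B3LYP-D3(BJ)/def2-SVP in the gas phase, unless something else is named, and a barrier is counted from the minimum at the reactant end of the path.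

The shifts are taken in turn, beginning with the dispersion term. According to the calculation, at B3LYP-D3(BJ)/def2-SVP, in electronic energy, the D3(BJ) dispersion term moves the barrier, counted from the minimum at the reactant end of the path, by 0.3 kcal/mol, which counts as about the same. The second shift belongs to a change of level. Here the calculation finds that in electronic energy in the gas phase, the change from B3LYP-D3(BJ)/def2-SVP to M06-2X/def2-TZVP//B3LYP-D3(BJ)/def2-SVP lowers the barrier, counted from the minimum at the reactant end of the path, by 4.1 kcal/mol.

The barriers themselves come next, in the same order of levels. The calculation gives a 60.7 kcal/mol barrier in electronic energy above the minimum at the reactant end of the path at B3LYP-D3(BJ)/def2-SVP in the gas phase. With the dispersion term left out it gives a 61.0 kcal/mol barrier in electronic energy above the minimum at the reactant end of the path at B3LYP/def2-SVP//B3LYP-D3(BJ)/def2-SVP in the gas phase. The third value from the calculation is a 56.6 kcal/mol barrier in electronic energy above the minimum at the reactant end of the path at M06-2X/def2-TZVP//B3LYP-D3(BJ)/def2-SVP in the gas phase.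

What of the energy separating the two minima? For the geometry's own level the calculation gives a reaction energy of 18.5 kcal/mol in electronic energy between the minima at the two ends of the path at B3LYP-D3(BJ)/def2-SVP in the gas phase. Next stands a reaction energy of 18.7 kcal/mol in electronic energy between the minima at the two ends of the path at B3LYP/def2-SVP//B3LYP-D3(BJ)/def2-SVP in the gas phase. The series closes with a reaction energy of 18.3 kcal/mol in electronic energy between the minima at the two ends of the path at M06-2X/def2-TZVP//B3LYP-D3(BJ)/def2-SVP in the gas phase.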